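`C[Si](C)(C)[C@H:4]1[C:1](=O)[CH:7]=[C:8]1c1ncco1>>C[Si](C)(C)/[CH:4]=[C:8](\c1ncco1)[CH:7]=[C:1]=O`

`COC[C:8]1=[CH:7][C:1](=O)[C@@H:4]1[Si](C)(C)C>>COC/[C:8]([CH:7]=[C:1]=O)=[CH:4]\[Si](C)(C)C`

Each of the two reactions drawn here, read from left to right, is an electrocyclic ring opening of a cyclobutenone to a vinylketene.

The single change between the two structures is the group on C8: an oxazol-2-yl ring in the oxazol-2-yl member, a methoxymethyl chain in the methoxymethyl member. The oxazol-2-yl ring has five members, among them one oxygen and one nitrogen, and it is bonded to C8 through the carbon between those two atoms. The methoxymethyl chain is bonded to C8 through its methylene carbon. The rest of the drawing is shared. Each reactant is a four-membered ring of the atoms C1, C4, C8 and C7: the ketone carbon C1 is bonded to C4 and C7, and C8 is bonded to C4 and, by a double bond, to C7. C4 bears a hydrogen and a trimethylsilyl group. In both reactions C1-C4 breaks and the ring opens. C1-C7 rises to a double bond, C8-C4 rises to a double bond, and C7-C8 drops to a single bond. The changed group therefore sits next to the breaking bond: C8 is neither of its ends, but it is bonded directly to C4, which is one of them. Each product is an open chain, with a ketene unit at C1 and C7 joined to an alkene whose C4 carries the trimethylsilyl group.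

At 1.0 kcal/mol or less a gap counts as too close to call; all barriers here are electronic energies in the gas phase; each structure is the one optimised at B3LYP-D3(BJ)/def2-SVP, whatever the level of its energy; the two barriers have one kind of zero: the reactant at its lowest located minimum.

The oxazol-2-yl member's barrier stands at 25.3 kcal/mol and the methoxymethyl member's at 26.6 kcal/mol at B3LYP/def2-SVP; between the two lies a gap of 1.3 kcal/mol, the oxazol-2-yl member being the lower.

At B3LYP-D3(BJ)/def2-SVP the calculation gives 24.9 kcal/mol for the oxazol-2-yl member and 26.0 kcal/mol for the methoxymethyl member: the oxazol-2-yl member has the lower one, by 1.1 kcal/mol.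

The change from B3LYP/def2-SVP to B3LYP-D3(BJ)/def2-SVP moves the oxazol-2-yl member's barrier by -0.4 kcal/mol and the methoxymethyl member's by -0.6 kcal/mol; the gap between the two, counted as the methoxymethyl member's barrier less the oxazol-2-yl member's, changes from +1.3 kcal/mol to +1.1 kcal/mol, by 0.2 kcal/mol.

Across 350 counted pairs of 307 reactions in this class, a single barrier moves by a median of 0.6 kcal/mol, the gap of a pair by a median of 0.3 kcal/mol, signs left aside; eight of ten gaps keep within 0.7 kcal/mol; 221 of the pairs have a gap that is called at B3LYP/def2-SVP: at B3LYP-D3(BJ)/def2-SVP the order is kept in 211 of these, turned round in none and too close to call in 10; this pair is one of those counted.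

For a further pair of this class, the gap at B3LYP/def2-SVP carries over to B3LYP-D3(BJ)/def2-SVP as it is, within 0.7 kcal/mol in eight cases of ten; against a gap's 0.3 kcal/mol, a barrier's own median move is 0.6 kcal/mol: twice as much or more; what is counted is how the change of level carries through a pair, not the error of either level.

Worked on this pair: a move of 0.2 kcal/mol, within the 0.7 kcal/mol that eight of ten keep; and the order stands: the lower barrier is the oxazol-2-yl member's at B3LYP/def2-SVP and at B3LYP-D3(BJ)/def2-SVP.

How often such an estimate holds was counted on some computed cases of the class; for further cases it may hold less often.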